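`C1CC1[C:9]#[N+:6][O-:2].CC/[CH:7]=[N:5]/C`

One swap, nothing else: the group on C9 is a cyclopropyl ring in one member and a methyl group in the other. The cyclopropyl member is drawn `C1CC1[C:9]#[N+:6][O-:2].CC/[CH:7]=[N:5]/C>>CC[C@H:7]1[O:2][N:6]=[C:9](C2CC2)[N:5]1C` and the methyl member `C[C:9]#[N+:6][O-:2].CC/[CH:7]=[N:5]/C>>CC[C@@H:7]1[O:2][N:6]=[C:9](C)[N:5]1C`. The imine is the same in both, `CC/[CH:7]=[N:5]/C`, with its carbon-nitrogen double bond between C7 and N5. In the other molecule, for example `C1CC1[C:9]#[N+:6][O-:2]`, the chain of atoms runs from C9 through N6 to O2, and O2 carries the formal negative charge. Two bonds form: C9-N5 and O2-C7. N5-C7 drops to a single bond, and C9-N6 drops from a triple to a double bond. The drawn product has a ring of five atoms, going round as C7, O2, N6, C9, N5. So the swapped group sits directly on an atom that gains a bond, at one end of the chain, and O2 is at the other end.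

Open questions. What does the swap do to the barrier? How does C9-N5 compare between the members, given that the group stands on C9? And O2-C7, at the other end of the chain: does that bond look any different between the two?

Convention for all energies below: the setting, unless another is named: electronic energy, ωB97M-V/def2-TZVP//B3LYP-D3(BJ)/def2-SVP, the gas phase, with a barrier measured from the separated molecules. In the calculation, going from the cyclopropyl member to the methyl member raises the barrier in electronic energy above the separated molecules at ωB97M-V/def2-TZVP//B3LYP-D3(BJ)/def2-SVP in the gas phase by 1.1 kcal/mol, from 10.6 kcal/mol to 11.7 kcal/mol.

Now each transition state, bond by bond. The group stands on C9. The next bond to ask about is C9-N5. The cyclopropyl member shows C9-N5 at 2.04 Å and O2-C7 at 2.35 Å at the transition state of the cyclopropyl member. The methyl member shows C9-N5 at 2.03 Å and O2-C7 at 2.42 Å at the transition state of the methyl member. Before charges come in, a note on terms: charges are IAO charges and bond orders are Wiberg bond orders in the IAO basis, at B3LYP-D3(BJ)/def2-SVP. Setting the members side by side, the two members are about the same in the C9-N5 distance, the charge on C9, the charge on O2, the charge on N5 and the charge on C7, all at the transition state. And how far along is the step at this point? The transition state is early in both members.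

The bond left to compare is O2-C7. In the optimised structures, O2-C7 at the transition state of the cyclopropyl member, 2.35 Å, is shorter than that bond at the transition state of the methyl member, 2.42 Å.

Where does the step end for each member? The reaction energy in electronic energy between the separate, relaxed molecules of the two sides at ωB97M-V/def2-TZVP//B3LYP-D3(BJ)/def2-SVP in the gas phase for the cyclopropyl member, -47.3 kcal/mol, and that for the methyl member, -46.6 kcal/mol, are about the same. The same step carries a second pair of barriers: the barrier in electronic energy above the separated molecules at B3LYP-D3(BJ)/def2-SVP in the gas phase for the methyl member, 8.7 kcal/mol, is higher than that for the cyclopropyl member, 7.1 kcal/mol.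

Does the barrier go along with a bond length at the transition state?

In this pair the lower barrier in electronic energy above the separated molecules at ωB97M-V/def2-TZVP//B3LYP-D3(BJ)/def2-SVP in the gas phase goes with the shorter O2-C7 distance at the transition state.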